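`c1cc([C:4]#[N+:2][S-:5])ccc1C1CC1.C[CH:3]=[CH2:1]`

Start with the chain C4, N2, S5 in `[S-:5][N+:2]#[C:4]c1ccc(C2CC2)cc1`. C4 carries a benzene ring, N2 carries a formal positive charge and S5 a formal negative charge. Facing this chain stands `[CH2:1]=[CH:3]C`, with a double bond between C1 and C3. C1 is a methylene end, and C3 carries a methyl group.

What do these atoms do? Two bonds form in each member, C4-C1 and S5-C3. Meanwhile C4-N2 drops to a double bond and C1-C3 drops to a single bond. The cyclopropyl member shows the whole step: `c1cc([C:4]#[N+:2][S-:5])ccc1C1CC1.C[CH:3]=[CH2:1]>>C[C@H:3]1[S:5][N:2]=[C:4](c2ccc(C3CC3)cc2)[CH2:1]1`. Each product as drawn holds a five-membered ring of three carbons, one nitrogen and one sulfur.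

Where do the members differ? Only in the group on the benzene ring, at the para position relative to the ring carbon that bears C4. None of the four groups touches a reacting atom. Beside the cyclopropyl compound stand `O=C(c1ccc(C#[N+][S-])cc1)C(F)(F)F`, `CC(=O)Oc1ccc(C#[N+][S-])cc1` and `COCc1ccc(C#[N+][S-])cc1`. In the cyclopropyl, trifluoroacetyl and methoxymethyl members a carbon joins the group to the ring, and in the acetoxy member an oxygen does. The trifluoroacetyl and acetoxy groups each hold a carbonyl group. The methoxymethyl group holds an ether oxygen one carbon away from the ring, and the cyclopropyl group holds a three-membered ring.

How high is the climb to the transition state in each member, and how wide is the spread? What follows is electronic energy at ωB97M-V/def2-TZVP on geometries from B3LYP-D3(BJ)/def2-SVP in the gas phase wherever nothing else is named, with each barrier counted from the separated molecules. The barrier in electronic energy above the separated molecules at ωB97M-V/def2-TZVP//B3LYP-D3(BJ)/def2-SVP in the gas phase for the cyclopropyl member, 9.9 kcal/mol, is higher than that for the trifluoroacetyl member, 8.7 kcal/mol. For the two remaining members, the barrier in electronic energy above the separated molecules at ωB97M-V/def2-TZVP//B3LYP-D3(BJ)/def2-SVP in the gas phase for the acetoxy member, 9.6 kcal/mol, and that for the methoxymethyl member, 9.7 kcal/mol, are about the same. Over all four, the calculation finds a range of 1.2 kcal/mol between the lowest and the highest value of the barrier in electronic energy above the separated molecules at ωB97M-V/def2-TZVP//B3LYP-D3(BJ)/def2-SVP in the gas phase in the series.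

Which other quantities change from member to member? Take the reaction energy to begin with. In rising order of the reaction energy in electronic energy between the separate, relaxed molecules of the two sides at ωB97M-V/def2-TZVP//B3LYP-D3(BJ)/def2-SVP in the gas phase: the trifluoroacetyl member, -54.8 kcal/mol; the acetoxy member, -52.7 kcal/mol, and the methoxymethyl member, -52.3 kcal/mol, and the cyclopropyl member, -51.8 kcal/mol, about the same.

Now the transition state itself: how far have the two new bonds come there? Bond orders are Wiberg bond orders in the IAO basis, at B3LYP-D3(BJ)/def2-SVP. The transition state is early in all four members. Member by member, the two forming bonds have made 27% of their change in bond order on average at the transition state of the cyclopropyl member, and the two forming bonds have made 25% of their change in bond order on average at the transition state of the trifluoroacetyl member. Alongside these, the two forming bonds have made 26% of their change in bond order on average at the transition state of the acetoxy member, and the two forming bonds have made 26% of their change in bond order on average at the transition state of the methoxymethyl member.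

How evenly do the two new bonds change? The optimised structures have a synchronicity of 0.92 at the transition state of the cyclopropyl member and a synchronicity of 0.90 at the transition state of the trifluoroacetyl member. The remaining pair have a synchronicity of 0.91 at the transition state of the acetoxy member and a synchronicity of 0.91 at the transition state of the methoxymethyl member.

What distances do the new bonds span at that point? The computed structures give C4-C1 at 2.24 Å and S5-C3 at 2.80 Å at the transition state of the cyclopropyl member and C4-C1 at 2.26 Å and S5-C3 at 2.83 Å at the transition state of the trifluoroacetyl member. The remaining pair give C4-C1 at 2.25 Å and S5-C3 at 2.81 Å at the transition state of the acetoxy member and C4-C1 at 2.25 Å and S5-C3 at 2.80 Å at the transition state of the methoxymethyl member.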